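`CC(C)[C:6](=[CH2:9])[CH2:1][B-:2](F)(F)[N+:8](C)=[CH2:4]`

Look at the ring of six atoms in which the bonds change: C9, C6, C1, B2, N8 and C4. Here is the step as drawn: `CC(C)[C:6](=[CH2:9])[CH2:1][B-:2](F)(F)[N+:8](C)=[CH2:4]>>CC(C)[C:6]([CH2:9][CH2:4][N:8](C)[B:2](F)F)=[CH2:1]`. The step drawn here, read from left to right, is a transfer of the allyl group from boron to the imine carbon within the adduct of an allylborane with an imine, over a ring of six, giving an aminoborane.

Now walk round the ring with me. What do you see in the reactant? C9 and C6 share a double bond, C1 is bonded to B2, B2 is bonded to N8, and N8 shares a double bond with C4. B2 carries a formal negative charge and N8 a formal positive one; the product carries neither. Which bonds change? C9-C4 forms and C1-B2 breaks. C6-C1 rises to a double bond, C9-C6 drops to a single bond, and N8-C4 drops to a single bond. Notice which carbon ends up on C4: it is C9, the other end of the three-carbon unit from C1.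

Two questions are open. How high is the barrier of this step? And how many different numbers can carry that name?

Before any number, fix the ground rules: energies are given in electronic energy at ωB97M-V/def2-TZVP//B3LYP-D3(BJ)/def2-SVP in the gas phase and a barrier is counted from the reactant at its lowest located minimum, unless something else is named. This step's numbers are for its boat transition state. For this step the calculation finds a barrier that comes to 14.7 kcal/mol above the reactant at its lowest located minimum, in electronic energy at ωB97M-V/def2-TZVP//B3LYP-D3(BJ)/def2-SVP in the gas phase. From where is that counted? The reactant is one molecule, and the count above starts at its lowest located minimum. The minimum at the reactant end of the path is a starting point of its own, and from there you have a barrier that comes to 14.7 kcal/mol above the minimum at the reactant end of the path, in electronic energy at ωB97M-V/def2-TZVP//B3LYP-D3(BJ)/def2-SVP in the gas phase.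

What about the level of theory? Keep the geometries and vary the method. On the geometries optimised at B3LYP-D3(BJ)/def2-SVP, the saddle point's and those of the minima on both sides, the barrier in electronic energy above the reactant at its lowest located minimum in the gas phase comes to 10.8 kcal/mol at B3LYP-D3(BJ)/def2-SVP, 10.5 kcal/mol at B3LYP-D3(BJ)/6-31G(d), 12.9 kcal/mol at ωB97X-D/def2-SVP, 13.9 kcal/mol at ωB97X-D/def2-TZVP and 14.7 kcal/mol at ωB97M-V/def2-TZVP. Now set these against the level on which the geometries were optimised. Begin with a change of basis set within the same functional: set against B3LYP-D3(BJ)/def2-SVP, B3LYP-D3(BJ)/6-31G(d)//B3LYP-D3(BJ)/def2-SVP moves the barrier, counted from the reactant at its lowest located minimum, by 0.3 kcal/mol: the two values count as about the same; both barriers are in electronic energy in the gas phase. Next comes a change of functional: set against B3LYP-D3(BJ)/def2-SVP, ωB97X-D/def2-SVP//B3LYP-D3(BJ)/def2-SVP raises the barrier, counted from the reactant at its lowest located minimum, by 2.1 kcal/mol; both barriers are in electronic energy in the gas phase. Keep that functional and change the basis set: set against B3LYP-D3(BJ)/def2-SVP, ωB97X-D/def2-TZVP//B3LYP-D3(BJ)/def2-SVP raises the barrier, counted from the reactant at its lowest located minimum, by 3.1 kcal/mol; both barriers are in electronic energy in the gas phase.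

And the medium? Take one solvent: the barrier, counted from the reactant at its lowest located minimum, rises by 3.0 kcal/mol on the way from the gas phase into a conductor-like polarizable continuum model of acetonitrile, at B3LYP-D3(BJ)/def2-SVP, in electronic energy. Stay with that solvent: the barrier, counted from the reactant at its lowest located minimum, rises by 3.2 kcal/mol on the way from the gas phase into the SMD (solvation model based on density) continuum model of acetonitrile, at B3LYP-D3(BJ)/def2-SVP, in electronic energy. Turn to another solvent: the barrier, counted from the reactant at its lowest located minimum, rises by 1.6 kcal/mol on the way from the gas phase into a conductor-like polarizable continuum model of toluene, at B3LYP-D3(BJ)/def2-SVP, in electronic energy. Stay with that one too: the barrier, counted from the reactant at its lowest located minimum, rises by 1.5 kcal/mol on the way from the gas phase into the SMD (solvation model based on density) continuum model of toluene, at B3LYP-D3(BJ)/def2-SVP, in electronic energy.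

Where does the step lead? The step has a reaction energy that comes to -23.5 kcal/mol between the minima at the two ends of the path, in electronic energy at B3LYP-D3(BJ)/def2-SVP in the gas phase. It also has a reaction energy that comes to -23.8 kcal/mol between the minima at the two ends of the path, in electronic energy at ωB97M-V/def2-TZVP//B3LYP-D3(BJ)/def2-SVP in the gas phase.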